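Take the reaction as drawn: `COC(=O)O[C:2]1=[CH:1][C@@H:8]([B:7](C)C)[CH:5]=[CH:9]1>>COC(=O)O[C:2]1=[CH:9][C@H:5]([B:7](C)C)[CH:8]=[CH:1]1`. What sits on the reacting atoms? The ring has five carbons, and C8 is the one ring carbon with four single bonds: it bears a hydrogen and the dimethylboryl group, whose boron, B7, carries two methyl groups. C8 has two ring neighbours, C1 and C5, and each of them bears one hydrogen. C5 is doubly bonded to C9, which also bears a hydrogen. And the remaining ring carbon? That is C2, doubly bonded to C1 and singly bonded to C9, and it carries the oxygen of the methyl carbonate group. The step drawn here, read from left to right, is a [1,5]-sigmatropic shift of a boryl group around a cyclopentadiene ring. The two sides of this step are mirror images of one molecule, which a drawing without stereo marks does not show: the step is degenerate. Which bonds change, then? B7-C8 breaks and B7-C5 forms. What becomes of the two double bonds of the ring? C2-C1 drops to a single bond, and C5-C9 drops to a single bond. What is new in the product? C5 now bears B7 and its hydrogen, C8-C1 rises to a double bond, and C9-C2 rises to a double bond. Geometries from B3LYP-D3(BJ)/def2-SVP; on them electronic energies in the gas phase, barriers from the reactant at its lowest located minimum. This step's barrier reads 6.1 kcal/mol at B3LYP-D3(BJ)/def2-SVP and 5.7 kcal/mol at ωB97M-V/def2-TZVP, a move by -0.4 kcal/mol. Computed alike, 92 steps of its class show a median move of -0.7 kcal/mol; the middle eight tenths reach from -2.2 kcal/mol to +0.2 kcal/mol: this step lies inside that span. The steps scatter around the class's median move, -0.7 kcal/mol, by more than its size, so mind the allowance first; on a next step computed alike the B3LYP-D3(BJ)/def2-SVP barrier and the class's median together estimate the barrier that ωB97M-V/def2-TZVP would give, allowance 1.5 kcal/mol: among the steps counted the allowance covered eight of ten or more. The bare distance between this step's two barriers is 0.4 kcal/mol; once the median is added the distance is 0.3 kcal/mol (the sum: 5.4 kcal/mol): within the allowance. None of the 92 steps counted is this step.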